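What could the forecaster see? It had the structures, the bonds that change, the level of theory, the medium and the question asked, and no number of the calculation reached it. So what is drawn has to be read with care: `C[C:1]#[N:2].C[C:4](C)([O:3]O)[CH3:5]>>C[C:4](C)=[CH2:5].C/[C:1](=[N:2]/[H])[O:3]O`. Partner A is `C[C:4](C)([CH3:5])[O:3]O`, which bears O3, C4, C5 and H5, and partner B is `C[C:1]#[N:2]`, which bears C1 and N2.

The tertiary carbon C4 of partner A carries three methyl groups, and C5 with its hydrogen H5 is one of them. C4 also bears O3, the inner oxygen of the hydroperoxy group. In partner B, C1 carries a methyl group and is triple-bonded to N2. Two bonds must break, C5-H5 and C4-O3, and two must form, H5-N2 and O3-C1. C4-C5 rises to a double bond, while the triple bond C1-N2 becomes a double bond. The reacting atoms C4, O3, C1, N2, H5 and C5 form a ring of six atoms at the transition state.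

What can be argued from that alone? The forecaster reasoned that the hydrogen on C5 was unactivated and that N2 was only weakly basic. It judged that C1 would be a reluctant target for a neutral oxygen. It thought the carbon-oxygen bond at C4 reasonably strong. The forecaster expected some help from the tertiary centre, since two methyl groups should stabilise positive character at C4. It also expected a tolerable leaving group in the peroxide oxygen, but it judged that nothing here would resemble a strongly polarised pathway. The forecaster concluded that these groups pointed to a demanding step. The forecaster judged the exchange of bonds to be roughly balanced, so the transition state should be central. The forecaster pictured a synchronous arrangement in which C5-H5 would be stretched but unbroken and O3-C1 would still be long.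

Each of those claims needs its own test. Is there an intermediate to reckon with? The path has a single stage, and the saddle point carries a single imaginary frequency of 623i cm-1. Which motions make up that mode? H5-N2 makes up 52% of the stretching of the four forming and breaking bonds in the imaginary mode, and C5-H5 makes up 24% of the stretching of the four forming and breaking bonds in the imaginary mode. Beside these, O3-C1 makes up 15% of the stretching of the four forming and breaking bonds in the imaginary mode, and C4-O3 makes up 8% of the stretching of the four forming and breaking bonds in the imaginary mode.

How long is O3-C1 while the new bond is forming? The calculation sets an O3-C1 distance of 1.39 Å at the product end of the path beside an O3-C1 distance of 1.59 Å at the transition state. The forecast of 1.85 Å for O3-C1 is 0.26 Å longer than the calculated value. And how stretched is C5-H5? Here the path offers a C5-H5 distance of 1.10 Å at the reactant end of the path and a C5-H5 distance of 1.21 Å at the transition state. The forecast of 1.38 Å for C5-H5 is 0.17 Å longer than the calculated value. The two other ring bonds complete the geometry, with an H5-N2 distance of 1.60 Å and a C4-O3 distance of 2.32 Å.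

Lengths need a second measure beside them. Bond orders are Wiberg bond orders in the IAO basis and charges are IAO charges, at B3LYP-D3(BJ)/def2-SVP. How far has each bond come? C4-O3 stands at 76% of its change in bond order at the transition state, and O3-C1 stands at 69% of its change in bond order. For the bonds to hydrogen, C5-H5 stands at 35% of its change in bond order, and H5-N2 stands at 25% of its change in bond order. The forecast of a synchronous arrangement does not hold: the bonds to oxygen are well ahead of the bonds to hydrogen. The two bonds of changing multiplicity show a bond order of 1.27 for C4-C5 and a bond order of 2.17 for C1-N2. What of the sequence? Along the path C5-H5 lags behind C4-O3, and along the path O3-C1 changes before C5-H5. Along the path C5-H5 and H5-N2 change together. The four forming and breaking bonds have made 51% of their change in bond order on average at the transition state. The blind forecast that the transition state would be central holds: the transition state is central.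

Does charge move between the partners? Partner A has given up 0.22 e of charge at the transition state, and partner B has taken up 0.22 e of charge at the transition state. What does N2 show? Side by side stand a charge of -0.26 e on N2 at the reactant end of the path and a charge of -0.50 e on N2 at the transition state. The frontier orbitals can be compared as well: the gap from the HOMO of partner A to the LUMO of partner B at B3LYP-D3(BJ)/def2-SVP, 7.9 eV, is smaller than the gap from the HOMO of partner B to the LUMO of partner A at B3LYP-D3(BJ)/def2-SVP, 9.9 eV.

That leaves the energy. What follows is electronic energy at M06-2X/def2-TZVP on geometries from B3LYP-D3(BJ)/def2-SVP in the gas phase wherever nothing else is named, with each barrier counted from the separated molecules. How do the two sides of the reaction compare? They stand apart by a reaction energy of 11.8 kcal/mol in electronic energy between the separate, relaxed molecules of the two sides at M06-2X/def2-TZVP//B3LYP-D3(BJ)/def2-SVP in the gas phase. How is the climb to the saddle point made up? The 60.6 kcal/mol of electronic energy to distort partner A, the 18.7 kcal/mol of electronic energy to distort partner B and the electronic interaction energy of -20.8 kcal/mol between them add up to the barrier of 58.5 kcal/mol in electronic energy above the separated molecules at B3LYP-D3(BJ)/def2-SVP in the gas phase. And the height that counts here? The calculation arrives at a barrier in electronic energy above the separated molecules at M06-2X/def2-TZVP//B3LYP-D3(BJ)/def2-SVP in the gas phase that comes to 70.9 kcal/mol. The blind forecast of 49.0 kcal/mol for the barrier in electronic energy above the separated molecules at M06-2X/def2-TZVP//B3LYP-D3(BJ)/def2-SVP in the gas phase lies 21.9 kcal/mol under the calculated value.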